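In `[CH2:9]=[CH:7][CH2:11][O:13][c:4]1[cH:8][cH:1][cH:2][cH:3][c:6]1CO` a benzene ring carries two groups on neighbouring carbons. C4 bears the ether oxygen O13, and C6 bears a hydroxymethyl group, so C6 carries no hydrogen. C8, C1, C2 and C3 are the four remaining ring carbons, each with one hydrogen. O13 also holds an allyl chain: C11 is the methylene carbon bound to oxygen, C7 the methine carbon of the alkene and C9 the terminal methylene. Read from C9 through C7, C11, O13 and C4 to C6, this chain links the alkene end to the substituted ring carbon. The step as drawn is `OC[c:6]1[c:4]([O:13][CH2:11][CH:7]=[CH2:9])[cH:8][cH:1][cH:2][cH:3]1>>OC[C@:6]1([CH2:9][CH:7]=[CH2:11])[C:4](=[O:13])[CH:8]=[CH:1][CH:2]=[CH:3]1`.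

C6-C9 forms and O13-C11 breaks. The allyl unit thus arrives on C6 through its far end: C9, the terminal alkene carbon of the reactant, is the methylene attached to the ring in the product, and C11, once attached to oxygen, is the new terminal alkene carbon. Within the chain, C7-C9 drops to a single bond and C11-C7 rises to a double bond. C4-O13 rises to a double bond, which gives a ketone. In the ring, C6-C4, C3-C6 and C1-C2 drop to single bonds, while C8-C1 and C2-C3 rise to double bonds. The product `[CH2:11]=[CH:7][CH2:9][C@:6]1(CO)[CH:3]=[CH:2][CH:1]=[CH:8][C:4]1=[O:13]` is a cyclohexadienone, and C6 is a quaternary carbon that holds both the hydroxymethyl group and the allyl group. The bonds that change make this a Claisen rearrangement onto a substituted ring carbon. At the saddle point C6, C4, O13, C11, C7 and C9 form a six-membered ring, boat in shape, and C8-C1, C1-C2 and C2-C3 lie outside it.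

No structure was relaxed in a solvent: each number there rests on single points at the gas-phase geometries and is set against the gas phase; energies are electronic, at B3LYP-D3(BJ)/def2-SVP, the barrier counted from the minimum at the reactant end of the path; 0.5 kcal/mol or less counts as about the same. For this rearrangement the calculation gives a barrier of 34.2 kcal/mol in the gas phase. With the conductor-like model, acetonitrile lowers the barrier by 0.1 kcal/mol; toluene lowers it by 0.1 kcal/mol: both count as about the same as in the gas phase. With SMD, acetonitrile raises the barrier by 0.4 kcal/mol; toluene raises it by 0.1 kcal/mol: both count as about the same as in the gas phase. For each solvent the two continuum models, the conductor-like one and SMD, give barriers within 0.5 kcal/mol of each other. Charges are IAO charges. The labelled atoms are the ring carbons C6, C4, C8, C1, C2 and C3, the oxygen O13 and the allyl carbons C11, C7 and C9, and at them C6-C9 forms, O13-C11 breaks and the bonds C4-O13, C11-C7, C6-C4, C7-C9, C3-C6, C8-C1, C1-C2 and C2-C3 change order. Signs aside, the labelled atoms bear 0.22 e more charge at the transition state than at the reactant end of the path. In every 100 steps computed alike whose labelled atoms bear over 0.10 e more charge, signs aside, at the transition state, acetonitrile in the conductor-like model lowers the barrier in 64, raises it in 16 and leaves it about the same in 20: this step belongs to the 20 with about the same barrier; in SMD acetonitrile leaves this step's barrier about the same. B3LYP-D3(BJ)/def2-SVP puts this step's gas-phase barrier too low: on the same geometries ωB97M-V/def2-TZVP gives 43.0 kcal/mol.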